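Bonds to account for in `COc1ccc([C:4]2=[CH:10][C@@H:8]3[O:9][C:6](=O)[C@@:5]2(F)[CH:11]=[CH:2]3)cc1>>O=[C:6]=[O:9].COc1ccc(-[c:4]2[c:5](F)[cH:11][cH:2][cH:8][cH:10]2)cc1`: C5-C6 and C8-O9 break, and no new bond joins atoms that start apart.

The step drawn here, read from left to right, is a retro-Diels-Alder loss of carbon dioxide from the bicyclic adduct of a 2-pyrone and an alkyne.

The reactant, `COc1ccc([C:4]2=[CH:10][C@H:8]3[CH:2]=[CH:11][C@:5]2(F)[C:6](=O)[O:9]3)cc1`, is a bicycle with bridgeheads C5 and C8, joined by three two-atom bridges, and each of its rings has six atoms. One bridge is the C4-C10 double bond, with a para-methoxyphenyl group on C4 and a hydrogen on C10. The second is the C11-C2 double bond, with one hydrogen on each carbon. The third is the ester link: C6 carries the carbonyl oxygen and is bonded to C5, while the ring oxygen O9 is bonded to C8. Bridgehead C5 carries the fluorine, and bridgehead C8 carries a hydrogen.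

Now the changes. C5-C6 breaks at the fluorinated bridgehead and C8-O9 breaks at the other one, so the whole ester bridge leaves. C6, O9 and the carbonyl oxygen come off as carbon dioxide, `O=[C:6]=[O:9]`, in which O9-C6 rises to a double bond. The six carbons left behind are now a benzene ring, in `COc1ccc(-[c:4]2[cH:10][cH:8][cH:2][cH:11][c:5]2F)cc1`, with the fluorine on C5 right next to the para-methoxyphenyl group on C4.

The two barriers told here count from the reactant at its lowest located minimum; in this class one molecule passes through the saddle point; all at B3LYP-D3(BJ)/def2-SVP in the gas phase, the geometries and harmonic frequencies too. At absolute zero the vibrations still hold energy, the zero-point energy; its change up to the saddle point corrects the electronic barrier. In electronic energy the barrier is 11.8 kcal/mol, with zero-point energy 10.3 kcal/mol: this step's correction comes to -1.5 kcal/mol. -1.7 kcal/mol is the median correction over 356 of the class's steps, and -1.9 kcal/mol to -1.5 kcal/mol holds four in five of them; the step told here lies at the upper end of that range. An estimate for a further step of the class: its electronic barrier with 1.7 kcal/mol taken off, give or take 0.2 kcal/mol; at least four counted steps in five bear that out. 11.8 kcal/mol less 1.7 kcal/mol leaves 10.1 kcal/mol; computed: 10.3 kcal/mol; the gap, 0.2 kcal/mol, lies inside the margin.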